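How high is the barrier when these two ketenes join, and how far does that barrier differ from one setting of the calculation to another?

Start with the drawing: `BrC=[C:4]=[O:7].CO[C:6](C)=[C:3]=O>>CO[C@:6]1(C)/[C:4](=C/Br)[O:7][C:3]1=O`. In the bromoketene, C4 is the central carbon of the cumulated chain. It carries O7 by a double bond, and on its other side it has a double bond to a carbon that bears the bromine and one hydrogen. In the other ketene, C3 is the central carbon, with its own oxygen doubly bound, and its neighbour C6 carries a methoxy group and a methyl group. So C6 has no hydrogen, and both of its substituents stay on it through the whole reaction as drawn.

Now read the product. C6 is bonded to C4, and O7 is bonded to C3. Those two new bonds close a ring of four atoms: C6, C4, O7 and C3. Each ketene supplies two of the ring atoms, C4 and O7 from the bromoketene, C6 and C3 from the other one. Walking round the ring, C6 has become a stereocentre with four different substituents, and C3 still holds its own oxygen as a carbonyl group. C4 still has its double bond to the bromine-bearing carbon, which now stands outside the ring, and O7 has changed from a terminal oxygen to a ring oxygen between two carbons. That is the whole change as drawn, and the next question is its barrier.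

No structure was relaxed in a solvent: each number there rests on single points at the gas-phase geometries and is set against the gas phase; energies are electronic, at B3LYP-D3(BJ)/def2-SVP, the barrier counted from the complex of the two partners; 0.5 kcal/mol or less counts as about the same. For this step the calculation finds a barrier of 13.7 kcal/mol in the gas phase. Acetonitrile lowers the barrier by 8.0 kcal/mol in the conductor-like model and lowers it by 8.0 kcal/mol in SMD. Toluene lowers the barrier by 4.2 kcal/mol in the conductor-like model and lowers it by 3.6 kcal/mol in SMD. In the conductor-like model the barrier comes out 3.8 kcal/mol lower in acetonitrile than in toluene. The charges are IAO charges. The labelled atoms are C3 and C6 of the methoxy-bearing ketene and C4 and O7 of the bromoketene: C6-C4 forms, C3-O7 forms, C6-C3 drops to a single bond and C4-O7 drops to a single bond. Signs aside, the labelled atoms bear 0.31 e more charge at the transition state than at the reactant end of the path. Take 100 steps computed alike whose labelled atoms bear over 0.10 e more charge, signs aside, at the transition state: acetonitrile in the conductor-like model lowers the barrier in 64 of them, leaves it about the same in 20 and raises it in 16; this step is among the 64 with the lower barrier; in SMD acetonitrile lowers this step's barrier.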